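Start at the reactant end of the path, with every bond still as drawn: `C=[C:9]([N:1](C)[N:5]=O)[CH2:7]C`. C9 is the inner carbon of a terminal alkene. It carries two further groups. One is an ethyl group, attached through its methylene carbon C7. The other is the nitrogen N1, which bears a methyl group and the nitroso nitrogen N5. The products are `C[CH2:7][N:5]=O` and `C=[C:9]=[N:1]C`, so the whole molecule comes apart into two fragments.

Reading one side against the other gives the list of changes. C7-C9 breaks, which frees the ethyl group from the alkene carbon. N1-N5 breaks, which frees the nitroso group from the amine nitrogen. C7-N5 forms, and with it the ethyl group ends up on the nitroso nitrogen. N1-C9 is drawn single in the reactant and rises to a double bond in the second product. The four atoms C7, C9, N1 and N5 are linked in a chain in the reactant, and the new bond joins the ends of that chain, so the reacting atoms form a ring of four atoms at the transition state.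

That leaves the practical questions. How does the ethyl group travel from C9 to N5? Does the path run through one stage or several? Where on it does the transition state lie, and which of the changing bonds has come further there? How high is the barrier?

Two conventions are needed to follow the path: the level is B3LYP-D3(BJ)/def2-SVP in the gas phase and the energies are given in electronic energy, unless something else is named; a barrier is counted from the minimum at the reactant end of the path, and the bond orders are of Wiberg's kind, in the IAO basis.

The place to look at the start of the stretch is the gap between C7 and N5, set against the two bonds that are to be given up. 1% into the stretch of the path in which the bonds change, the electronic energy at B3LYP-D3(BJ)/def2-SVP in the gas phase stands at 20.8 kcal/mol above the minimum at the reactant end of the path; C7-N5 is 2.66 Å long (bond order 0.01), C7-C9 is 1.52 Å long (1.00), N1-N5 is 1.45 Å long (1.05).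

Next, look at the same three contacts in the middle of the stretch, where the ethyl carbon sits between its old partner and its new one. 49% into that stretch the energy stands at 80.7 kcal/mol; C7-N5 is 2.23 Å long (bond order 0.27), C7-C9 is 2.09 Å long (0.54), N1-N5 is 1.86 Å long (0.56).

Where is the top of the path relative to this point? In the calculation, the transition state lies at 55% of the stretch of the path in which the bonds change, and judged by how far the bond changes have come, the transition state is central. As for the number of stages, the path has a single stage.

Which bond has come how far at the top? For the two bonds that are given up, C7-C9 and N1-N5 are about equally far along at the transition state. Against the new bond, at the transition state, C7-C9 is further along than C7-N5, and likewise at the transition state, C7-N5 is less advanced than N1-N5.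

What remains is the height of the climb. The path itself has an 82.8 kcal/mol barrier in electronic energy above the minimum at the reactant end of the path at B3LYP-D3(BJ)/def2-SVP in the gas phase. A second energy evaluation on the same geometries yields an 88.5 kcal/mol barrier in electronic energy above the minimum at the reactant end of the path at ωB97M-V/def2-TZVP//B3LYP-D3(BJ)/def2-SVP in the gas phase.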